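`C[Se@@:5](=[O:6])[CH2:8][CH2:7]c1ccc(OC(F)(F)F)cc1`

A: Se5 carries a methyl group, O6 and C8. C8 is a methylene carbon, and C7 beside it carries H7 and an aryl ring with a trifluoromethoxy group at the para position. The reaction as drawn is `C[Se@@:5](=[O:6])[CH2:8][CH2:7]c1ccc(OC(F)(F)F)cc1>>C[Se:5][OH:6].FC(F)(F)Oc1ccc([CH:7]=[CH2:8])cc1`.

B: Which bonds must change?

A: H7-O6 forms, H7-C7 breaks and C8-Se5 breaks. C7-C8 rises to a double bond, and Se5-O6 drops to a single bond. As drawn, from left to right, this step is a selenoxide syn elimination.

B: What would one expect from the structures alone?

A: The forecaster reasoned that the aryl ring would delocalize the negative charge developing at C7 as H7 departs. The forecaster concluded that this benzylic hydrogen would lower the barrier.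

B: And the energy of the whole step?

A: The forecaster judged that the conjugated alkene would tip the reaction energy below zero. The forecaster thought that the other product would be rather unstable and would work against this.

B: Then set the terms and give me the climb.

A: Unless something else is named, an energy here is an electronic energy at ωB97M-V/def2-TZVP on geometries from B3LYP-D3(BJ)/def2-SVP in the gas phase, and a barrier is counted from the reactant at its lowest located minimum. The calculation gives a 24.7 kcal/mol barrier in electronic energy above the reactant at its lowest located minimum at ωB97M-V/def2-TZVP//B3LYP-D3(BJ)/def2-SVP in the gas phase. The blind forecast of 20.0 kcal/mol for the barrier in electronic energy above the reactant at its lowest located minimum at ωB97M-V/def2-TZVP//B3LYP-D3(BJ)/def2-SVP in the gas phase lies 4.7 kcal/mol under the calculated value.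

B: Which other kinds of energy does the calculation offer?

A: Zero-point energy is the vibrational energy that a molecule keeps even in its lowest vibrational state. With it the step has a 20.9 kcal/mol barrier in electronic energy with zero-point energy above the reactant at its lowest located minimum at ωB97M-V/def2-TZVP//B3LYP-D3(BJ)/def2-SVP in the gas phase. Enthalpy brings a 20.8 kcal/mol barrier in enthalpy above the reactant at its lowest located minimum at ωB97M-V/def2-TZVP//B3LYP-D3(BJ)/def2-SVP in the gas phase.

B: And free energy?

A: The harmonic treatment gives a 20.8 kcal/mol barrier in free energy (harmonic, 1 atm) above the reactant at its lowest located minimum at ωB97M-V/def2-TZVP//B3LYP-D3(BJ)/def2-SVP in the gas phase. The Grimme treatment of the low modes gives a 21.0 kcal/mol barrier in free energy (low modes after Grimme, 1 atm) above the reactant at its lowest located minimum at ωB97M-V/def2-TZVP//B3LYP-D3(BJ)/def2-SVP in the gas phase.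

B: What of the standard state?

A: The harmonic case then reads as a 20.8 kcal/mol barrier in free energy (harmonic, 1 M) above the reactant at its lowest located minimum at ωB97M-V/def2-TZVP//B3LYP-D3(BJ)/def2-SVP in the gas phase. Its Grimme partner stands at a 21.0 kcal/mol barrier in free energy (low modes after Grimme, 1 M) above the reactant at its lowest located minimum at ωB97M-V/def2-TZVP//B3LYP-D3(BJ)/def2-SVP in the gas phase.

B: Is there a second starting point for the count?

A: Yes, the path itself offers a 23.3 kcal/mol barrier in electronic energy above the minimum at the reactant end of the path at ωB97M-V/def2-TZVP//B3LYP-D3(BJ)/def2-SVP in the gas phase.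

B: Where does the step lead?

A: The path ends with a -4.8 kcal/mol reaction energy in electronic energy between the minima at the two ends of the path at ωB97M-V/def2-TZVP//B3LYP-D3(BJ)/def2-SVP in the gas phase. The smaller basis has a -7.5 kcal/mol reaction energy in electronic energy between the minima at the two ends of the path at B3LYP-D3(BJ)/def2-SVP in the gas phase. The separated molecules show a 2.2 kcal/mol reaction energy in electronic energy between the separate, relaxed molecules of the two sides at ωB97M-V/def2-TZVP//B3LYP-D3(BJ)/def2-SVP in the gas phase. The blind forecast of -4.0 kcal/mol for the reaction energy in electronic energy between the separate, relaxed molecules of the two sides at ωB97M-V/def2-TZVP//B3LYP-D3(BJ)/def2-SVP in the gas phase lies 6.2 kcal/mol under the calculated value.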